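How high does the barrier lie? That is your question, and the answer starts from the drawing, with three compounds to read side by side. The origin of both geometries and energies is OrbMol v2, which is a neural network potential.

Here is `c1ccoc1[C:3]([NH:4][c:5]1c(=O)n(c2-c1ssc2)-c1ccc(OC)cc1OC)=[O:2]`, molecule A. Its axis, C3-N4, joins C3, which bears O2 and a furan ring, to N4, which bears H4 and C5. C5 belongs to a five-membered lactam ring fused to a five-membered ring with two sulfur atoms, and the lactam nitrogen carries a dimethoxyphenyl group. The step, each time, is a rotation around the carbon-nitrogen bond of an N-aryl amide.

Next comes `O=C(C)/[C:12](=[N:10]\Nc1c(cccc1)C(=O)O)[C:7]([NH:6][c:9]1nc(sc1C(=O)OC)C)=[O:11]`, molecule B. Its axis, C7-N6, joins C7, which bears O11 and C12, to N6, which bears H6 and C9. C9 sits in a thiazole ring carrying a methyl group and a methyl ester. C12 carries an acetyl group and a double bond to N10, and N10 leads through a second nitrogen to a benzene ring with a carboxylic acid.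

Last is `c1cc2[nH]c(oc2c[c:17]1[NH:14][C:15](=[O:16])[CH2:13][C@]1(O)CC[C@@H](Cc2ccc(c(c2)F)F)CC1)=O`, molecule C. Its axis, C15-N14, joins C15, which bears O16 and the methylene carbon C13, to N14, which bears H14 and C17. C17 belongs to a benzene ring fused to a five-membered ring holding oxygen, nitrogen and a carbonyl group. C13 leads to a cyclohexane carbon with a hydroxyl group, and the far side of that ring carries a difluorobenzyl group.

How do the three barriers rank? Begin with the atoms around each axis as the amide turns.

The side of O2 of molecule A is held by C5 in the starting form and by H4 in the final form. The group joined through C5-N4 of molecule A turns as well. C3-N4 of molecule A reads 1.44 Å at the top of the barrier, against 1.35 Å in the starting form and 1.37 Å in the final form.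

Read the second drawing the same way. C9 and H6 of molecule B trade places: C9 is on the side of O11 in the starting form, H6 in the final form. A turn about C7-C12 of molecule B comes with the motion. At the top of the barrier C7-N6 of molecule B comes to 1.44 Å; it is 1.38 Å in the starting form and 1.39 Å in the final form. At the top of the barrier the distance H6···N10 of molecule B comes to 2.6 Å; it is 2.2 Å in the starting form and 3.6 Å in the final form.

The third drawing follows the same pattern. The side of O16 of molecule C is held by C17 in the starting form and by H14 in the final form. The group joined through C15-C13 of molecule C turns as well. A turn about N14-C17 of molecule C comes with the motion. C15-N14 of molecule C is 1.37 Å in the starting form, 1.45 Å at the top of the barrier and 1.37 Å in the final form.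

Now for the energies. Energies are gas-phase electronic energy, counted from the starting form. The calculation shows a climb of 20.8 kcal/mol to the saddle point for molecule A. It gives a saddle point 9.0 kcal/mol above the start for molecule B and a saddle point 15.8 kcal/mol above the start for molecule C. One starting conformer of each molecule was followed.

Next, look at where each path ends. The second minimum of molecule A sits 8.6 kcal/mol above the first. The end of molecule B lies at 0.6 kcal/mol against the start, which counts as level. The end of molecule C lies 1.9 kcal/mol above the start.

Keep the reach of these paths in mind. One saddle point was located in each molecule, and others may exist. The energies themselves come from a trained model. The potential aims to copy ωB97M-V with def2-TZVPD.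

Now the ranking you can take away. From the lowest barrier to the highest the order is molecule B, molecule C, molecule A. Hold one caution beside that order when you compare the three drawings. These are different molecules, so a gap in barrier need not come from the axis alone.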